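The methoxymethyl member is drawn as `COC[C:3](=[O:9])[CH:1]=[C:5]=[O:8].CS(=O)(=O)/[N:2]=[CH:10]/C>>COC[C:3]1=[CH:1][C:5](=[O:8])[N:2](S(C)(=O)=O)[C@H:10](C)[O:9]1`, and the 3-furyl member as `c1cc([C:3]([CH:1]=[C:5]=[O:8])=[O:9])co1.CS(=O)(=O)/[N:2]=[CH:10]/C>>CS(=O)(=O)[N:2]1[C:5](=[O:8])[CH:1]=[C:3](c2ccoc2)[O:9][C@H:10]1C`. One class holds both reactions shown: taken from left to right as drawn, either one is a [4+2] cycloaddition of an alpha-oxoketene with an imine to a 2,3-dihydro-1,3-oxazin-4-one.

The single change between the two structures is the group on C3: a methoxymethyl group in the methoxymethyl member, a 3-furyl group in the 3-furyl member. On the left-hand side of each reaction stand two molecules. One is the alpha-oxoketene, in which C3 carries the group, is doubly bonded to O9 and is joined through C1 to the ketene carbon C5, which bears O8. The other is the imine, with a double bond between N2 and C10, a methylsulfonyl group on N2 and a methyl group on C10. On the right-hand side of each reaction stands one molecule, and it holds a six-membered ring. The ring atoms are C3, C1, C5, N2, C10 and O9, in that sequence. Two bonds form, in both members alike: O9-C10 and C5-N2. O9-C3 drops to a single bond, C1-C5 drops to a single bond, and C10-N2 drops to a single bond. C3-C1 rises to a double bond. The changed group is bonded directly to C3 on both sides, an atom whose bonds change. On the left-hand side that atom is the carbonyl carbon next to C1; on the right-hand side it is the ring carbon between O9 and C1. C3 itself is an end of neither O9-C10 nor C5-N2.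

The structures of reactants and products were optimised once, at B3LYP-D3(BJ)/def2-SVP, and both levels use them; one definition serves both members: right-hand side less left-hand side, taken between the separate, relaxed molecules of the two sides; what is compared throughout is the electronic reaction energy in the gas phase; a difference of 1.0 kcal/mol or less is too close to call; above that, the lower reaction energy is the more negative or less positive one. At M06-2X/def2-TZVP, -32.7 kcal/mol is computed as the reaction energy of the methoxymethyl member, -35.4 kcal/mol as that of the 3-furyl member: the 3-furyl member is lower in reaction energy by 2.7 kcal/mol. The reaction energies at ωB97M-V/def2-TZVP are -31.6 kcal/mol (the methoxymethyl member) and -33.9 kcal/mol (the 3-furyl member); the 3-furyl member's reaction energy is the lower of the two, by 2.3 kcal/mol. The 3-furyl member's reaction energy less the methoxymethyl member's equals the energy of an exchange on paper, in which the 3-furyl member's reaction runs forwards and the methoxymethyl member's backwards. On going from M06-2X/def2-TZVP to ωB97M-V/def2-TZVP the reaction energy of the methoxymethyl member shifts by +1.1 kcal/mol, the one of the 3-furyl member by +1.5 kcal/mol: the difference goes from -2.7 kcal/mol to -2.3 kcal/mol, a change of 0.4 kcal/mol. For this class the count runs over 40 pairs, which draw on 35 reactions: one reaction energy shifts by 0.9 kcal/mol and a pair's difference by 0.4 kcal/mol (median sizes); in eight pairs out of ten the difference changes by 0.6 kcal/mol at most; of 30 pairs with a lower member at M06-2X/def2-TZVP, that member is still the lower at ωB97M-V/def2-TZVP in 28, the other one in none, and the call is too close in 2; this pair is part of that count. For a pair of the class that was not counted, the difference at M06-2X/def2-TZVP is kept as the estimate at ωB97M-V/def2-TZVP, with 0.6 kcal/mol either way covering eight cases out of ten; the ranking is kept in 28 of 30 ranked pairs; single reaction energies are shifted at least twice as much, 0.9 kcal/mol against 0.4 kcal/mol in the median; the counts compare one setting with the other and give no verdict on either level. The rule, applied to this pair, misses by 0.4 kcal/mol, within the 0.6 kcal/mol allowed; the 3-furyl member stays the lower member, at M06-2X/def2-TZVP and at ωB97M-V/def2-TZVP.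

How often such an estimate holds was counted on some computed cases of the class; for further cases it may hold less often.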